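Student: Here is the step, `CC(C)O/[C:7](=[CH:3]/[C:6](C)=[O:9])[CH3:2]>>CC(C)O[C:7](/[CH:3]=[C:6](/C)[OH:9])=[CH2:2]`: which bonds have to be made and which have to be broken?

Tutor: H2-O9 has to be made and H2-C2 has to be broken. The step drawn here, read from left to right, is a [1,5] sigmatropic shift of hydrogen from a methyl group, cis to the carbonyl group, to the oxygen of an enone or enal, giving a dienol.

Let us read the reactant, `C[C:6](=[O:9])/[CH:3]=[C:7](\[CH3:2])OC(C)C`, along its carbon chain. C2 is a methyl carbon, and it carries H2 and two further hydrogens. It is bonded to C7, which carries no hydrogen: C7 bears an isopropoxy group through that group's oxygen and is joined by a double bond to C3. C3 carries one hydrogen and is joined by a single bond to C6. C6 is the carbonyl carbon, with a second methyl group on it and a double bond to O9. O9 bears no hydrogen in the reactant.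

As H2 changes partner, C2-C7 rises to a double bond, which leaves C2 as a methylene end with two hydrogens, and C7-C3 drops to a single bond. In the same step C3-C6 rises to a double bond and C6-O9 drops to a single bond, and O9, now bearing the former H2, is the hydroxyl oxygen of the dienol `C=C(/C=C(/C)O)OC(C)C`.

One level throughout, B3LYP-D3(BJ)/def2-SVP, geometries and harmonic frequencies included; 298.15 K, an ideal gas at 1 atm; in this class one molecule passes through the saddle point; each barrier is taken from the reactant at its lowest located minimum. Zero-point energy, thermal enthalpy and entropy all change on the way up; the first two changes, and minus the temperature times the third, make the electronic barrier a free energy of activation. -1.5 kcal/mol: that is the correction of this step, whose barrier is 26.9 kcal/mol in electronic energy and 25.4 kcal/mol in free energy. Counted over 225 of the class's steps, the correction has a median of -1.6 kcal/mol; the middle four fifths reach from -2.0 kcal/mol to -1.2 kcal/mol; the step told here lies inside that range. The electronic barrier of a further step, lowered by 1.6 kcal/mol, estimates the barrier in free energy; the margin, 0.4 kcal/mol, was enough for at least four in five counted steps. Here: 26.9 kcal/mol less 1.6 kcal/mol leaves 25.3 kcal/mol, against 25.4 kcal/mol computed: 0.1 kcal/mol apart, inside the margin.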